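`C[Si](C)(C)O/[CH:4]=[CH:3]/[O:2][CH2:9]/[CH:6]=[CH:7]\C`

A trimethylsilyloxy group sits on C4, one end of the double bond between C3 and C4. The other end, C3, carries O2, and O2 is tied to the methylene carbon C9. C9 leads to C6, which is double-bonded to C7, and C7 carries a methyl group cis to C9. The whole step as drawn is `C[Si](C)(C)O/[CH:4]=[CH:3]/[O:2][CH2:9]/[CH:6]=[CH:7]\C>>C[Si](C)(C)O[C@H:4]([C@H:7](C)[CH:6]=[CH2:9])[CH:3]=[O:2]`.

Which bonds must change? C4-C7 forms and O2-C9 breaks. C3-O2 rises to a double bond, and so does C9-C6, while C4-C3 and C6-C7 each drop to a single bond. Counting C4, C3, O2, C9, C6 and C7, the reacting atoms form a ring of six atoms. As drawn, from left to right, this step is a Claisen-type [3,3]-sigmatropic rearrangement of an allyl vinyl or allyl aryl ether, sulfide or amine.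

What should the two substituents do to the barrier? The forecaster started from a generic barrier for the parent rearrangement. It reasoned that the silyloxy group on C4 would stabilise the transition state and lower that barrier. The forecaster expected the cis methyl on C7 to raise the barrier of the chair.

What should the step release? The forecaster reasoned that the new carbonyl at C3 and the new carbon-carbon single bond would provide the gain. Trading an internal alkene for a terminal one should offset part of that gain. The loss of an enol ether that was itself stabilised should offset another part.

How high is the climb, then? The level is ωB97M-V/def2-TZVP//B3LYP-D3(BJ)/def2-SVP in the gas phase, the energies are given in electronic energy and a barrier is counted from the reactant at its lowest located minimum, unless something else is named. The rearrangement faces a 28.7 kcal/mol barrier in electronic energy above the reactant at its lowest located minimum at ωB97M-V/def2-TZVP//B3LYP-D3(BJ)/def2-SVP in the gas phase. The blind forecast of 28.0 kcal/mol for the barrier in electronic energy above the reactant at its lowest located minimum at ωB97M-V/def2-TZVP//B3LYP-D3(BJ)/def2-SVP in the gas phase proved 0.7 kcal/mol too low, which counts as a hit.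

From where can the count start? The reactant end of the path is a starting point of its own, and from there the step has a 28.7 kcal/mol barrier in electronic energy above the minimum at the reactant end of the path at ωB97M-V/def2-TZVP//B3LYP-D3(BJ)/def2-SVP in the gas phase.

What does the level of theory do to this number? Level after level on the same structures (the saddle point and the minima on both sides, from B3LYP-D3(BJ)/def2-SVP), the barrier in electronic energy above the reactant at its lowest located minimum in the gas phase reads 21.9 kcal/mol at B3LYP-D3(BJ)/def2-SVP, 21.2 kcal/mol at B3LYP-D3(BJ)/6-31G(d), 21.0 kcal/mol at B3LYP-D3(BJ)/def2-TZVP, 29.2 kcal/mol at M06-2X/def2-TZVP and 28.7 kcal/mol at ωB97M-V/def2-TZVP. Each shift below starts at the level of the geometries. From B3LYP-D3(BJ)/def2-SVP to B3LYP-D3(BJ)/6-31G(d)//B3LYP-D3(BJ)/def2-SVP the barrier, counted from the reactant at its lowest located minimum, moves by 0.7 kcal/mol: the two values count as about the same; both barriers are in electronic energy in the gas phase. From B3LYP-D3(BJ)/def2-SVP to B3LYP-D3(BJ)/def2-TZVP//B3LYP-D3(BJ)/def2-SVP the barrier, counted from the reactant at its lowest located minimum, moves by 0.9 kcal/mol: the two values count as about the same; both barriers are in electronic energy in the gas phase. From B3LYP-D3(BJ)/def2-SVP to M06-2X/def2-TZVP//B3LYP-D3(BJ)/def2-SVP the barrier, counted from the reactant at its lowest located minimum, rises by 7.3 kcal/mol; both barriers are in electronic energy in the gas phase.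

Where does the step lead? The path has a reaction energy of -19.1 kcal/mol in electronic energy between the minima at the two ends of the path at ωB97M-V/def2-TZVP//B3LYP-D3(BJ)/def2-SVP in the gas phase. The path also has a reaction energy of -16.9 kcal/mol in electronic energy between the minima at the two ends of the path at B3LYP-D3(BJ)/def2-SVP in the gas phase. The step has a reaction energy of -20.3 kcal/mol in electronic energy between the reactant and the product, each at its lowest located minimum at ωB97M-V/def2-TZVP//B3LYP-D3(BJ)/def2-SVP in the gas phase. The blind forecast of -16.0 kcal/mol for the reaction energy in electronic energy between the reactant and the product, each at its lowest located minimum at ωB97M-V/def2-TZVP//B3LYP-D3(BJ)/def2-SVP in the gas phase proved 4.3 kcal/mol too high.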